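`[CH:1]#[N+:6][NH-:2].C/[CH:9]=[N:8]/c1ccc(Cl)cc1`

On the imine, a methyl group and a hydrogen sit on the carbon C9, and a para-chlorophenyl ring sits on the nitrogen N8. On the other partner, the nitrile imine, the end carbon C1 carries one hydrogen and the end nitrogen N2 carries one hydrogen. The formal plus charge stands on the middle nitrogen N6, and the formal minus charge stands on N2. The step as drawn is `[CH:1]#[N+:6][NH-:2].C/[CH:9]=[N:8]/c1ccc(Cl)cc1>>C[C@@H:9]1[NH:2][N:6]=[CH:1][N:8]1c1ccc(Cl)cc1`.

The step drawn here, read from left to right, is a 1,3-dipolar cycloaddition of a nitrile imine to an imine.

The two molecules on the left become one neutral molecule on the right, `C[C@@H:9]1[NH:2][N:6]=[CH:1][N:8]1c1ccc(Cl)cc1`, a five-membered ring of three nitrogens and two carbons. Two bonds form: C1-N8 joins the end carbon of the nitrile imine to the imine nitrogen, and N2-C9 joins its end nitrogen to the imine carbon. The imine double bond N8-C9 drops to a single bond. The triple bond C1-N6 drops to a double bond, the one double bond of the new ring. The formal charges on N6 and N2 are gone. C9 is now a stereocentre, drawn as a single mirror form.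

Electronic energies in the gas phase are used throughout; reaction energies are differences between the separate, relaxed molecules of the two sides; both levels are run on one set of geometries, from B3LYP-D3(BJ)/def2-SVP.

This step's reaction energy reads -60.4 kcal/mol at M06-2X/def2-TZVP and -62.0 kcal/mol at ωB97M-V/def2-TZVP; that is a shift of -1.6 kcal/mol.

For this class (49 counted steps), the median shift is -2.6 kcal/mol and eight of ten fall between -3.2 kcal/mol and -1.9 kcal/mol; this step is among those counted and lies over that span.

As to a further step of the class, the class's rule gives that step's reaction energy at ωB97M-V/def2-TZVP as the one at M06-2X/def2-TZVP less 2.6 kcal/mol, usually to within 0.7 kcal/mol (how far that span reaches from its median); that margin is on the change of level alone.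

This step by the rule: -60.4 kcal/mol less 2.6 kcal/mol comes to -63.0 kcal/mol; the calculation at ωB97M-V/def2-TZVP has -62.0 kcal/mol; the difference, 1.0 kcal/mol, is outside the margin.

How often such an estimate holds was counted on some computed cases of the class; for further cases it may hold less often.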